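`N[C:1]1(O)[C:9](=O)[O:5][CH2:3]1`

A: Two bonds have to go: C1-C9 breaks and C3-O5 breaks. In the same step C1-C3 rises to a double bond and C9-O5 rises to a double bond.

B: Show me the whole thing with labels.

A: `N[C:1]1(O)[C:9](=O)[O:5][CH2:3]1>>N[C:1](O)=[CH2:3].O=[C:9]=[O:5]`. The starting lactone `N[C:1]1(O)[CH2:3][O:5][C:9]1=O` is a ring of four atoms as drawn: C1, C9, O5 and C3. C1 carries the amino group and the hydroxyl group, C9 is the carbonyl carbon, and C3 is the methylene group next to O5.

B: So the ring splits across into two fragments?

A: Yes. C1 and C3 stay joined and leave as `C=C(N)O`. C9 and O5 stay joined, keep the carbonyl oxygen and leave as `O=C=O`.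

B: And the shape at the saddle point?

A: There the reacting atoms form a ring of four atoms.

B: Where do the geometries come from?

A: The saddle point and the minima on both sides of it were optimised at B3LYP-D3(BJ)/def2-SVP in the gas phase. Every other level is a single point on those structures.

B: Then my questions are these. How high is the barrier for this splitting? How far does that number depend on the level that is named with it?

A: The convention comes before any energy: energies are given in electronic energy at B3LYP-D3(BJ)/def2-SVP in the gas phase, unless something else is named, and a barrier is counted from the minimum at the reactant end of the path.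

B: Take the shifts, beginning with the same basis set.

A: For the nearest neighbour by name, set against B3LYP-D3(BJ)/def2-SVP, B3LYP/def2-SVP//B3LYP-D3(BJ)/def2-SVP moves the barrier, counted from the minimum at the reactant end of the path, by 0.7 kcal/mol, which counts as about the same, both in electronic energy in the gas phase.

B: Next the two levels with the other basis set.

A: Set against B3LYP-D3(BJ)/def2-SVP, M06-2X/def2-TZVP//B3LYP-D3(BJ)/def2-SVP raises the barrier, counted from the minimum at the reactant end of the path, by 5.4 kcal/mol, both in electronic energy in the gas phase.

B: And the remaining one?

A: Set against B3LYP-D3(BJ)/def2-SVP, ωB97M-V/def2-TZVP//B3LYP-D3(BJ)/def2-SVP raises the barrier, counted from the minimum at the reactant end of the path, by 4.3 kcal/mol, both in electronic energy in the gas phase.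

B: Now the barriers themselves, in the same order of levels.

A: For the opening of the lactone, the barrier in electronic energy above the minimum at the reactant end of the path in the gas phase, always with the saddle point and the minima on both sides as optimised at B3LYP-D3(BJ)/def2-SVP, comes to 39.9 kcal/mol at B3LYP-D3(BJ)/def2-SVP, 40.7 kcal/mol at B3LYP/def2-SVP, 45.3 kcal/mol at M06-2X/def2-TZVP and 44.2 kcal/mol at ωB97M-V/def2-TZVP.

B: What does the splitting give back between the two end minima? Start with the geometry's own level.

A: The computed answer is a reaction energy in electronic energy between the minima at the two ends of the path at B3LYP-D3(BJ)/def2-SVP in the gas phase that comes to -24.4 kcal/mol.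

B: And the neighbour?

A: Its single points yield a reaction energy in electronic energy between the minima at the two ends of the path at B3LYP/def2-SVP//B3LYP-D3(BJ)/def2-SVP in the gas phase that comes to -24.9 kcal/mol.

B: The third level?

A: There the calculation finds a reaction energy in electronic energy between the minima at the two ends of the path at M06-2X/def2-TZVP//B3LYP-D3(BJ)/def2-SVP in the gas phase that comes to -23.5 kcal/mol.

B: That leaves one.

A: For it the same pair of minima has a reaction energy in electronic energy between the minima at the two ends of the path at ωB97M-V/def2-TZVP//B3LYP-D3(BJ)/def2-SVP in the gas phase that comes to -21.7 kcal/mol.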